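`C[N+:6](=[CH2:3])[CH-:10]/[CH:2]=[C:9](/C1OCCO1)[CH3:5]`

H5-C3 has to form and H5-C5 has to break in the step `C[N+:6](=[CH2:3])[CH-:10]/[CH:2]=[C:9](/C1OCCO1)[CH3:5]>>C[N:6]([CH3:3])/[CH:10]=[CH:2]\[C:9](C1OCCO1)=[CH2:5]`. As drawn, from left to right, this step is a [1,6] shift of hydrogen from a methyl group, cis to the dipole on the far carbon of the vinyl group, to the methylene end of a vinyl azomethine ylide, giving an N-methyl-1-aminodiene.

Which atoms are involved in moving the hydrogen, and what stands around them? The drawing settles that. H5 sits on C5 in the reactant and on C3 in the product. The two carbons are linked by the chain C5, C9, C2, C10, N6, C3. C5 is a methyl carbon on C9, and C9 also bears a five-membered ring with two oxygen atoms in it. C2 is doubly bonded to C9 and singly bonded to C10, which carries a formal negative charge. N6 carries a formal positive charge, bears a methyl group of its own and is doubly bonded to C3, the methylene end.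

What does the drawn product ask of the rest of the chain? In the product N6 has no formal charge, C3 is a methyl carbon and C5 is a methylene end on C9. C5-C9 rises to a double bond. C2-C10 rises to a double bond. C9-C2 drops to a single bond. N6-C3 drops to a single bond. The five-membered ring on C9 and the original methyl group on N6 stay as they are.

Three questions remain open, and the drawing answers none of them: where the transition state lies, how high the barrier is, and how much energy separates the two ends.

Now the path itself, from the reactant end on. Unless something else is named, an energy here is an electronic energy at B3LYP-D3(BJ)/def2-SVP in the gas phase and a barrier is counted from the minimum at the reactant end of the path. Charges are IAO charges and bond orders are Wiberg bond orders in the IAO basis. The atoms to watch are H5, C5 and C3. Once 3% of the stretch of the path in which the bonds change lies behind, the electronic energy at B3LYP-D3(BJ)/def2-SVP in the gas phase has come to 1.2 kcal/mol above the minimum at the reactant end of the path; H5-C3 measures 1.98 Å (bond order 0.09), H5-C5 measures 1.13 Å (0.85).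

Where does the transition state lie? The transition state lies at 46% of the stretch of the path in which the bonds change.

And how far have the bond changes come there? Judged by how far the bond changes have come at the transition state, 37% on average (under 40% early, over 60% late), the transition state is early; the per cent of the stretch says where it lies on the way, which is another measure.

How high is the barrier for this step? The step has a barrier that comes to 4.3 kcal/mol in electronic energy above the minimum at the reactant end of the path at B3LYP-D3(BJ)/def2-SVP in the gas phase. Beside it stands a barrier that comes to 7.4 kcal/mol in electronic energy above the minimum at the reactant end of the path at ωB97M-V/def2-TZVP//B3LYP-D3(BJ)/def2-SVP in the gas phase.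

Which distances does H5 have to C3 and C5 at the transition state? Once 46% of the stretch of the path in which the bonds change lies behind, the electronic energy at B3LYP-D3(BJ)/def2-SVP in the gas phase has come to 4.3 kcal/mol above the minimum at the reactant end of the path; H5-C3 measures 1.50 Å (bond order 0.36), H5-C5 measures 1.28 Å (0.57).

From the point at 46% of that stretch the energy has 24.9 kcal/mol yet to fall to the minimum at the product end of the path. The step comes with a reaction energy of -20.6 kcal/mol in electronic energy between the minima at the two ends of the path at B3LYP-D3(BJ)/def2-SVP in the gas phase.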